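Student: In `C=[C-][N@H+](N)C=C`, how does the vinyl group get from nitrogen to carbon, and what does the trip look like along the way?

Tutor: Let us begin at the reactant end, with every bond still as drawn. With labels the structure is `C=[C-:6][N@H+:5](N)[CH:3]=C`. N5 carries a formal positive charge and four substituents: a hydrogen, an amino group, the vinyl group through C3, and a second two-carbon unit through C6. C6 carries the formal negative charge and is double-bonded to a terminal methylene group. C3 and C6 are both attached to N5, and there is no bond between them.

Now look at the product, `C=[C:6]([CH:3]=C)[NH:5]N`. Here C3 sits on C6, and N5 keeps its hydrogen, its amino group and C6. Both formal charges are gone. Reading the two drawings side by side, C6-C3 forms and N5-C3 breaks. The vinyl group moves from one atom to its neighbour, so the three reacting atoms N5, C3 and C6 make a three-membered ring at the transition state.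

That leaves several open questions. Do the two bonds change together or one after the other? Where on the path does the transition state lie? How high is the barrier?

Two conventions are needed for what comes next. For the bonds, the charges are IAO charges and the bond orders are of Wiberg's kind, in the IAO basis. For the energies, barriers are counted from the minimum at the reactant end of the path; unless something else is named they are given in electronic energy, in the gas phase, at B3LYP-D3(BJ)/def2-SVP.

Look at the distance between the two carbons at the start of the stretch, and at the bond that still holds the vinyl group on nitrogen: 1% into the stretch of the path in which the bonds change, the electronic energy at B3LYP-D3(BJ)/def2-SVP in the gas phase stands at 4.0 kcal/mol above the minimum at the reactant end of the path; C6-C3 is 2.21 Å long (bond order 0.09), N5-C3 is 1.47 Å long (0.94).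

Next comes the top of the path. The calculation gives a 14.4 kcal/mol barrier in electronic energy above the minimum at the reactant end of the path at B3LYP-D3(BJ)/def2-SVP in the gas phase. With the second method on the same geometries it gives a 19.2 kcal/mol barrier in electronic energy above the minimum at the reactant end of the path at ωB97M-V/def2-TZVP//B3LYP-D3(BJ)/def2-SVP in the gas phase. As for its place, the transition state comes at 31% of the stretch of the path in which the bonds change.

Beyond the top, keep watching the same two bonds, and ask what holds the vinyl carbon now. The calculation shows that 76% into the stretch of the path in which the bonds change, the electronic energy at B3LYP-D3(BJ)/def2-SVP in the gas phase stands at -33.3 kcal/mol above the minimum at the reactant end of the path; C6-C3 is 1.49 Å long (bond order 1.02), N5-C3 is 2.01 Å long (0.15).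

Student: So which of the two bonds sets the pace?

Tutor: On the sequence, the calculation finds that along the path N5-C3 lags behind C6-C3.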